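A: A piperazine, a benzene ring and a quinoline, joined in a chain: `c1cc2[c:7]([C:2]([NH:6][c:5]3cc(N4CCN(C)CC4)cc[c:3]3[N+](=O)[O-])=[O:4])cc(Cl)nc2cc1`. The piperazine holds a methyl group on its far nitrogen and meets the benzene ring through the other nitrogen. On the benzene ring, C3 bears a nitro group, and C5, next to it, bears N6. From N6 the amide runs through C2 to C7, a ring carbon of the quinoline, whose pyridine ring also carries chlorine.

B: And the motion?

A: What happens here is a turn about the bond from carbon to nitrogen in an N-aryl amide. N6 holds H6 and C5, while C2 holds O4 and C7. The nitro group sits on the ring carbon beside C5.

B: Where do the shapes and energies come from?

A: OrbMol v2 (a neural network potential) gave both geometries and energies.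

B: The drawing leaves several things open. Which groups change sides of the bond, what happens to the bond and to N6, do the rings on either side stay still, and how tall is the barrier?

A: H6 and C5 trade places: H6 is on the side of O4 at the start, C5 at the end. At the start the torsion O4-C2-N6-H6 is about 15°, at the transition state 78°, at the end about 175°. The dihedral angle O4-C2-N6-C5 moves from about -170° through -72° at the saddle point to about -5°. At the transition state both groups on N6 lean toward O4, one on each face of the carbonyl plane.

B: Now the bond and N6.

A: C2-N6 runs from 1.37 Å through 1.43 Å at the saddle point to 1.37 Å. The total of the bond angles around N6 moves from 360° through about 355° at the transition state to 360°. C2-O4 runs from 1.21 Å at the start to 1.20 Å at the transition state and to 1.21 Å at the end.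

B: And the neighbours?

A: A turn about C5-N6 comes with the motion. At the start the departure from flat about C5-N6 is about 35°, at the transition state about 20°, at the end about 0°. The group joined through C2-C7 turns as well.

B: What stands behind these values?

A: OrbMol v2 was trained to match ωB97M-V/def2-TZVPD.

B: Then give me the energies.

A: Barriers count from the starting minimum, in gas-phase electronic energy, where nothing else is named. The turn takes a climb of 14.6 kcal/mol in electronic energy to the saddle point and carries a free energy barrier of 13.5 kcal/mol at 298 K and one atmosphere (Grimme's treatment of low modes). The barrier comes from one starting conformer. End minus start comes to 0.3 kcal/mol in electronic energy, and the two count as level. The free energy of the step at 298 K comes to -0.5 kcal/mol.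

B: Is this the only route for the bond?

A: Only one of the two paths over the top was calculated.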